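Bonds to sort out in `N#CC[C@H:2]1[CH:5]=[CH:6][C:9]1=O>>N#CC/[CH:2]=[CH:5]/[CH:6]=[C:9]=O`: C9-C2 breaks, and no bond forms between atoms that start apart. The rest is order changes around the ring. C5-C2 rises to a double bond. C6-C5 drops to a single bond. C9-C6 rises to a double bond. Reading `N#CC[C@H]1C=CC1=O` plainly: a four-membered ring of C2, C5, C6 and C9, with the carbonyl oxygen on C9 and the cyanomethyl group on C2. Reading `N#CC/[CH:2]=[CH:5]/[CH:6]=[C:9]=O`: an open chain, with the ketene end at C9 and the cyanomethyl group still on C2.

As drawn, from left to right, this step is an electrocyclic ring opening of a cyclobutenone to a vinylketene.

What is open? How high is the saddle point between these two structures? What does "the barrier" even mean: does one number stand for it, or does the number move with the kind of energy and with the level of theory? How far does it move, and in which direction? And where does the step end, relative to its start?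

A convention comes before any number: here the level is ωB97M-V/def2-TZVP//B3LYP-D3(BJ)/def2-SVP in the gas phase, energies are told in electronic energy and a barrier is measured from the reactant at its lowest located minimum, save where something else is named. For that convention the calculation finds a barrier that comes to 27.3 kcal/mol in electronic energy above the reactant at its lowest located minimum at ωB97M-V/def2-TZVP//B3LYP-D3(BJ)/def2-SVP in the gas phase. This is the start of the ladder through the kinds of energy.

Next on the ladder comes a barrier that comes to 25.4 kcal/mol in electronic energy with zero-point energy above the reactant at its lowest located minimum at ωB97M-V/def2-TZVP//B3LYP-D3(BJ)/def2-SVP in the gas phase. Then comes a barrier that comes to 25.5 kcal/mol in enthalpy above the reactant at its lowest located minimum at ωB97M-V/def2-TZVP//B3LYP-D3(BJ)/def2-SVP in the gas phase.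

Now free energy, in four versions. The free energy of activation is the free energy of the saddle point minus that of the reactant, at the same temperature and standard state. The plain treatment gives a barrier that comes to 25.0 kcal/mol in free energy (harmonic, 1 atm) above the reactant at its lowest located minimum at ωB97M-V/def2-TZVP//B3LYP-D3(BJ)/def2-SVP in the gas phase. Switching the standard state gives a barrier that comes to 25.0 kcal/mol in free energy (harmonic, 1 M) above the reactant at its lowest located minimum at ωB97M-V/def2-TZVP//B3LYP-D3(BJ)/def2-SVP in the gas phase. Changing the treatment of the low modes gives a barrier that comes to 25.2 kcal/mol in free energy (low modes after Grimme, 1 atm) above the reactant at its lowest located minimum at ωB97M-V/def2-TZVP//B3LYP-D3(BJ)/def2-SVP in the gas phase. Its counterpart at the other standard state is a barrier that comes to 25.2 kcal/mol in free energy (low modes after Grimme, 1 M) above the reactant at its lowest located minimum at ωB97M-V/def2-TZVP//B3LYP-D3(BJ)/def2-SVP in the gas phase.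

Every one of these numbers belongs to the same saddle point and the same reactant geometry. Now hold the geometries and change the level, staying with the bare electronic energy. Side by side, on the geometries optimised at B3LYP-D3(BJ)/def2-SVP, the saddle point's and those of the minima on both sides, the barrier in electronic energy above the reactant at its lowest located minimum in the gas phase comes to 24.3 kcal/mol at B3LYP-D3(BJ)/def2-SVP, 28.2 kcal/mol at M06-2X/6-31G(d), 28.3 kcal/mol at ωB97X-D/6-311+G(d,p) and 27.3 kcal/mol at ωB97M-V/def2-TZVP. Against the geometry's own level, going from B3LYP-D3(BJ)/def2-SVP to M06-2X/6-31G(d)//B3LYP-D3(BJ)/def2-SVP, in electronic energy in the gas phase, raises the barrier, counted from the reactant at its lowest located minimum, by 3.9 kcal/mol. The matching comparison for the next level is that going from B3LYP-D3(BJ)/def2-SVP to ωB97X-D/6-311+G(d,p)//B3LYP-D3(BJ)/def2-SVP, in electronic energy in the gas phase, raises the barrier, counted from the reactant at its lowest located minimum, by 4.0 kcal/mol.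

Last question: where does the step lead? The path ends with a reaction energy of -3.2 kcal/mol in electronic energy between the minima at the two ends of the path at ωB97M-V/def2-TZVP//B3LYP-D3(BJ)/def2-SVP in the gas phase. The geometry's own level reports a reaction energy of -5.9 kcal/mol in electronic energy between the minima at the two ends of the path at B3LYP-D3(BJ)/def2-SVP in the gas phase.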